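At the reactant end of the path, before any bond has started to change, there is one molecule, and it carries one five-membered ring. What does the step make of it? The reaction as drawn runs `COC(OC)[C:8]1=[C:1](C(F)(F)F)[N:2](C)[C:9](=[O:6])[C:4]1=O>>COC(OC)[C:8](/[C:1](C(F)(F)F)=[N:2]/C)=[C:4]=O.[C-:9]#[O+:6]`.

As drawn, from left to right, this step is a loss of carbon monoxide from a pyrrole-2,3-dione to an imidoylketene.

Which atoms make up the ring? Going round from the nitrogen, they are N2, C9, C4, C8 and C1, and C1 closes the circuit back to N2. C9 is a carbonyl carbon, doubly bonded to O6. C4 is a carbonyl carbon too, with an oxygen of its own that bears no label, and C9 and C4 are bonded directly to each other. C8 and C1 share the one carbon-carbon double bond of the ring.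

What sits on these atoms besides the ring bonds? N2 bears a methyl group, so N2 is bonded to three carbons: C1, C9 and the methyl carbon. C1 bears a trifluoromethyl group. C8 bears a dimethoxymethyl group, whose single carbon holds two methoxy groups and a hydrogen. C9 and C4 bear nothing beyond their oxygens.

Which bonds break? Two do: N2-C9 breaks and C9-C4 breaks. Each of them ends at C9, and C9 has only these two ring bonds and its bond to O6, so C9 and O6 leave as one small molecule, `[C-:9]#[O+:6]`. In that molecule C9-O6 rises to a triple bond. No bond forms between atoms that were apart at the reactant end.

What becomes of the atoms that stay? The ring is open now, and N2, C1, C8 and C4 remain as a chain in `C/[N:2]=[C:1](/[C:8](=[C:4]=O)C(OC)OC)C(F)(F)F`. In this chain N2-C1 rises to a double bond, which makes N2 an imine nitrogen. C8-C1 drops to a single bond. C4-C8 rises to a double bond, and C4, still holding its oxygen, is now the central carbon of a ketene unit.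

Where do the groups end up? Each stays on its atom: the methyl group on N2, the trifluoromethyl group on C1 and the dimethoxymethyl group on C8.

How far a bond has come means the share that it has made of its change in Wiberg bond order between the path's two ends; energies are electronic, at B3LYP-D3(BJ)/def2-SVP, in the gas phase, counted from the minimum at the reactant end of the path. 47.2 kcal/mol is the barrier, +34.1 kcal/mol the reaction energy. The saddle point in numbers: N2-C9 2.08 Å (bond order 0.32) and C9-C4 2.25 Å (bond order 0.25).

At the saddle point the two breaking bonds have come 72% of their way on the mean; its class, 227 steps computed alike, has a median of 74%, with eight of ten from 71% to 77%: this step lies at the lower edge of that span, within a point of its end. Cut in two at their median reaction energy, +38.0 kcal/mol, these steps part so: the less uphill half has its saddle points at a median of 73%, the other half at 76%: in this class the bonds have come less far at the saddle points of the less uphill steps; this step is of the less uphill half. Its class beside two others computed alike, in the order of their median reaction energies; each gives that median and the median of how far the bonds have come at the saddle points: a 1,3-dipolar cycloaddition of an azomethine imine to an alkyne, 58 steps: -58.4 kcal/mol, 24%; a 1,3-dipolar cycloaddition of a nitrile oxide to a carbonyl group, 72 steps: -27.9 kcal/mol, 30%; this step's class, 227 steps: +38.0 kcal/mol, 74%. Eight of ten or more of the steps of this step's class keep within 3 points of its median; allow for as much on a next step of the class; less far the less uphill that next step is. This step's reaction energy is better taken from ωB97M-V/def2-TZVP, which on the same geometries gives +25.3 kcal/mol. At ωB97M-V/def2-TZVP the median reaction energy for this step's class would be about +29 kcal/mol in place of +38.0 kcal/mol. At ωB97M-V/def2-TZVP the median reaction energy for the 1,3-dipolar cycloaddition of a nitrile oxide to a carbonyl group would be about -38 kcal/mol in place of -27.9 kcal/mol.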